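What happens to the bonds in this step? Here it is: `[RhH2+:4]<-1<-2(<-[OH]C)(<-[P:2](C)(c3ccccc3[P:3]2(C)C)C)<-[CH2:5]=[CH:1]1[C@H](CCC(N1CCC(CC1)C(=O)OC)=O)N>>[RhH+:4]<-1(<-[OH]C)(<-[P:3](C)(C)c2ccccc2[P:2]1(C)C)[C@H:1]([C@H](CCC(=O)N1CCC(C(=O)OC)CC1)N)[CH3:5]` C5-H4 forms while Rh4-H4 and Rh4-C5 turn into an agostic contact. The drawing shows an insertion of an alkene into one rhodium-hydrogen bond of a cationic dihydride. The ligands of Rh4 at the start include bis(dimethylphosphino)benzene and methanol. Rh4 also carries a second hydride beside H4, and it holds the alkene C1-C5 side-on. P2 and P3 sit on neighbouring carbons of the benzene ring, each with two methyl groups. C1 bears a chain with an amine, and that chain ends in an amide to a piperidine ring with a methyl ester. The alkene starts lined up with the bond from Rh4 to H4, so no turn is in the barrier. OrbMol v2 (a neural network potential) produced the geometries and energies. In the end structure C1 is bonded to Rh4, C5 is a methyl carbon, and methanol and the chelate remain on the metal.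

A blind forecast came first, and it saw the kind of step, the drawing and a short note on the start, and no number. The forecaster pictured a cationic, electron-poor metal with a strongly activated hydride, and it reasoned that H4 had only to slide onto C5 while C1 stayed on the metal as an alkyl. It judged that hydrogen moved easily, its spherical orbital keeping overlap with both partners during the transfer. Against this it counted some crowding from placing the metal on C1, the carbon with the side chain, along with possible contacts from the amine and the amide carbonyl that held the start down. It took the loss of the alkene's donation as only a modest cost. It concluded that the barrier was low, the step downhill and the saddle point early, with H4 still mostly on the metal and the forming bond to C5 still long.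

The calculation comes next. One arrangement of the ligands was computed. OrbMol v2 approximates ωB97M-V/def2-TZVPD; a small network taught at this level on similar steps corrected the electronic energies. The whole holds a single positive charge, and the counterion was left out. Numbers mean gas-phase electronic energy, measured from the starting minimum. The path makes a climb of 3.7 kcal/mol to the saddle point. The path was followed from a single initial conformer. The guess of 5.0 kcal/mol for the barrier came out 1.3 kcal/mol too high. The end lies 1.0 kcal/mol below the start, and it faces a return barrier of 4.7 kcal/mol. Electronic energies include no zero-point energy, while a hydrogen moves in this step.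

Now follow H4 itself. At the saddle point Rh4-H4 comes to 1.62 Å; it is 1.58 Å in the first minimum and 1.81 Å in the second minimum. On Rh4-H4 at the transition state the forecaster named 1.68 Å, which is 0.06 Å too long. The saddle-point length of C5-H4 is left out, as the method fixes it less well. C5-H4 is 1.20 Å in the second minimum. It is not drawn, but at the end H4 and C5 are still held by Rh4, an agostic contact. In the first minimum Rh4-C5 is 2.26 Å, at the saddle point 2.24 Å, in the second minimum 2.30 Å. Turn then to the old alkene carbons. In the first minimum C1-C5 is 1.37 Å, at the saddle point 1.42 Å, in the second minimum 1.49 Å. At the transition state Rh4-C1 is 2.16 Å, in the second minimum 2.07 Å. Last, look at the chelate. At the transition state Rh4-P2 measures 2.32 Å; it is 2.36 Å in the first minimum and 2.24 Å in the second minimum. Rh4-P3 passes from 2.24 Å through 2.29 Å in the transition structure to 2.34 Å. Just this step of the cycle was calculated.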